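`CC(=O)O/[CH:9]=[CH:5]/[C:8](C)=[CH2:4].N#C[C:7]#[CH:2]>>CC(=O)O[C@H:9]1[CH:5]=[C:8](C)[CH2:4][C:7](C#N)=[CH:2]1`

`C[C:8](=[CH2:4])/[CH:5]=[CH:9]/Cl.N#C[C:7]#[CH:2]>>C[C:8]1=[CH:5][C@H:9](Cl)[CH:2]=[C:7](C#N)[CH2:4]1`

The two reactions shown share their class: either one, taken from left to right as drawn, is a Diels-Alder reaction with an alkyne as the dienophile.

The acetoxy member carries an acetoxy group on C9, bound through its oxygen atom; the chloro member carries a chlorine atom there. That is the single change between the two. On the left-hand side of each reaction stand two molecules: a diene, its chain running C4, C8, C5, C9 with a methyl group on C8, and an alkyne with a cyano group on C7, its triple bond being C7-C2. On the right-hand side stands one molecule, a six-membered ring of C9, C5, C8, C4, C7 and C2. The bond changes are the same in both members. Two new bonds form, C4-C7 and C9-C2. C8-C5 rises to a double bond. The double bonds C4-C8 and C5-C9 are gone: each drops to a single bond. C7-C2 is a double bond on the right-hand side. The changed group sits directly on C9, an atom whose bonds change: at the end of the diene chain on the left-hand side, and on a ring atom on the right-hand side, where C9 is a stereocentre as drawn.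

Both reaction energies are defined alike: the difference between the separate, relaxed molecules of the two sides, with the left-hand side subtracted; which member has the lower, that is the more negative, reaction energy is said only for differences above 1.0 kcal/mol; the reaction energies compared are electronic ones, for the gas phase; at neither level is a structure relaxed again: reactants and products stand as optimised at B3LYP-D3(BJ)/def2-SVP.

The acetoxy member's reaction energy at B3LYP-D3(BJ)/def2-SVP amounts to -66.0 kcal/mol, the chloro member's to -68.6 kcal/mol: a difference of 2.6 kcal/mol, and the chloro member lies lower.

Taken at ωB97M-V/def2-TZVP, the reaction energy is -67.6 kcal/mol in the acetoxy member's case and -68.3 kcal/mol in the chloro member's: too close to call, the difference being 0.7 kcal/mol.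

Run the chloro member's reaction forwards and the acetoxy member's backwards, on paper: the energy of that exchange is the chloro member's reaction energy less the acetoxy member's.

The step from B3LYP-D3(BJ)/def2-SVP to ωB97M-V/def2-TZVP changes the reaction energy of the acetoxy member by -1.6 kcal/mol and that of the chloro member by +0.3 kcal/mol; the difference was -2.6 kcal/mol and becomes -0.7 kcal/mol: a change of 1.9 kcal/mol.

Within the class (112 counted pairs from 157 reactions), a pair's difference changes by a median of 0.5 kcal/mol, against 2.5 kcal/mol for a reaction energy alone, both as sizes; in eight pairs out of ten the change is 1.4 kcal/mol or less; 92 pairs can be ranked at B3LYP-D3(BJ)/def2-SVP, and at ωB97M-V/def2-TZVP the ranking is unchanged in 81, reversed in none and lost, as too close, in 11; this pair was itself counted for the class.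

In the case of one more pair from this class, the difference at B3LYP-D3(BJ)/def2-SVP is kept as the estimate at ωB97M-V/def2-TZVP, with 1.4 kcal/mol either way covering eight cases out of ten; the lower member stays the lower in 81 of 92 pairs that can be ranked; single reaction energies are shifted at least twice as much, 2.5 kcal/mol against 0.5 kcal/mol in the median; the counts compare one setting with the other and give no verdict on either level.

In this pair the difference changes by 1.9 kcal/mol, outside the rule's 1.4 kcal/mol; the chloro member lies lower at B3LYP-D3(BJ)/def2-SVP, while at ωB97M-V/def2-TZVP no lower member can be named.

How often such an estimate holds was counted on some computed cases of the class; for further cases it may hold less often.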